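I start with what is drawn: `Oc1ccc([C:4]([CH2:6][CH2:8][CH:7]=[CH2:5])=[CH2:9])cc1`. C4 bears the hydroxyphenyl ring. C4 is double-bonded to the methylene C9 and single-bonded to C6. C6 is joined to C8, C8 to C7, and C7 carries the terminal methylene C5. Now the changes. C5-C9 forms. C8-C6 breaks. C7-C8 rises to a double bond, and C6-C4 rises to a double bond. C5-C7 drops to a single bond, and C4-C9 drops to a single bond. The reacting atoms form a ring of six atoms at the transition state, in the boat shape. I write the product, `Oc1ccc([C:4](=[CH2:6])[CH2:9][CH2:5][CH:7]=[CH2:8])cc1`, and strip the labels. It is the same molecule as the reactant.

Before any number, the view from the structures alone. The forecaster reasoned that a product identical to the reactant should leave no energy difference between the two sides. For the barrier, the forecaster reasoned that the aryl ring on C4 would stabilise the character building up at that carbon in the transition state. It reasoned that the hydroxy group would add a further mild help. The boat was expected to cost extra against a chair, so the forecaster subtracted the aryl help from the value it assumed for an unsubstituted boat.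

Now I need an energy, and a convention comes with it: barriers are counted from the reactant at its lowest located minimum; unless something else is named they are given in electronic energy, in the gas phase, at ωB97M-V/def2-TZVP//B3LYP-D3(BJ)/def2-SVP. For this saddle point I get a barrier of 44.6 kcal/mol in electronic energy above the reactant at its lowest located minimum at ωB97M-V/def2-TZVP//B3LYP-D3(BJ)/def2-SVP in the gas phase. On the height, the blind forecast of 38.0 kcal/mol for the barrier in electronic energy above the reactant at its lowest located minimum at ωB97M-V/def2-TZVP//B3LYP-D3(BJ)/def2-SVP in the gas phase lies 6.6 kcal/mol under the calculated value. The blind forecast of 0.0 kcal/mol for the reaction energy in electronic energy between the separate, relaxed molecules of the two sides at ωB97M-V/def2-TZVP//B3LYP-D3(BJ)/def2-SVP in the gas phase is exactly the calculated value and counts as a hit.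

Next I change the kind of energy. Zero-point energy is the vibrational energy that a molecule keeps even in its lowest vibrational state. Adding it, going from electronic energy to electronic energy with zero-point energy at B3LYP-D3(BJ)/def2-SVP in the gas phase lowers the barrier, counted from the reactant at its lowest located minimum, by 1.1 kcal/mol. One step on, going from electronic energy to enthalpy at B3LYP-D3(BJ)/def2-SVP in the gas phase lowers the barrier, counted from the reactant at its lowest located minimum, by 1.6 kcal/mol. The free-energy figure is a barrier of 45.0 kcal/mol in free energy (harmonic, 1 atm) above the reactant at its lowest located minimum at ωB97M-V/def2-TZVP//B3LYP-D3(BJ)/def2-SVP in the gas phase. With the low modes treated differently I find a barrier of 44.4 kcal/mol in free energy (low modes after Grimme, 1 atm) above the reactant at its lowest located minimum at ωB97M-V/def2-TZVP//B3LYP-D3(BJ)/def2-SVP in the gas phase. The other standard state gives a barrier of 45.0 kcal/mol in free energy (harmonic, 1 M) above the reactant at its lowest located minimum at ωB97M-V/def2-TZVP//B3LYP-D3(BJ)/def2-SVP in the gas phase.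

Then I keep the geometries and change the level: the barrier in electronic energy above the reactant at its lowest located minimum in the gas phase, always with the saddle point and the minima on both sides as optimised at B3LYP-D3(BJ)/def2-SVP, comes to 38.3 kcal/mol at B3LYP-D3(BJ)/def2-SVP, 40.7 kcal/mol at B3LYP/6-31G(d), 42.1 kcal/mol at M06-2X/6-311+G(d,p), 45.0 kcal/mol at ωB97X-D/6-311+G(d,p) and 44.6 kcal/mol at ωB97M-V/def2-TZVP. Against the geometry's own level, in electronic energy in the gas phase, the change from B3LYP-D3(BJ)/def2-SVP to ωB97X-D/6-311+G(d,p)//B3LYP-D3(BJ)/def2-SVP raises the barrier, counted from the reactant at its lowest located minimum, by 6.7 kcal/mol.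

Solvent comes at the end. For acetonitrile, going from the gas phase to the SMD (solvation model based on density) continuum model of acetonitrile at B3LYP-D3(BJ)/def2-SVP, in electronic energy, moves the barrier, counted from the reactant at its lowest located minimum, by 0.0 kcal/mol, which counts as about the same. For toluene, going from the gas phase to the SMD (solvation model based on density) continuum model of toluene at B3LYP-D3(BJ)/def2-SVP, in electronic energy, moves the barrier, counted from the reactant at its lowest located minimum, by 0.0 kcal/mol, which counts as about the same.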